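At the reactant end of the path, before any bond has started to change, there are two whole molecules, a diazo compound and an alkyne, and the reaction is drawn as `C[Si](C)(C)[CH:9]=[N+:2]=[N-:8].COC(=O)[C:3]#[C:4]C(F)(F)F>>COC(=O)[C:3]1=[C:4](C(F)(F)F)[C@H:9]([Si](C)(C)C)[N:2]=[N:8]1`. The step drawn here, read from left to right, is a 1,3-dipolar cycloaddition of a diazo compound to an alkyne.

Take the diazo compound. Its chain of three reacting atoms runs C9, N2, N8. C9 is the carbon end: it carries one hydrogen and a trimethylsilyl group, and a double bond joins it to N2. N2 is the middle atom and bears the formal positive charge. N8 is the terminal nitrogen and bears the formal negative charge, and N2 is its only neighbour.

Now the alkyne. A triple bond joins C3 and C4. C3 carries a methyl ester group, attached through the carbonyl carbon of the ester. C4 carries a trifluoromethyl group. Neither alkyne carbon has a hydrogen, and the two groups differ, so two ways of joining the molecules can be drawn. The one drawn here puts C9 on C4 and N8 on C3.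

Two bonds form. C9-C4 forms, joining the carbon with the trimethylsilyl group to the carbon with the trifluoromethyl group. N8-C3 forms, joining the terminal nitrogen to the carbon with the ester group. No bond breaks, and every atom of both molecules ends up in the product. C9-N2 drops to a single bond. C3-C4, a triple bond in the alkyne, is a double bond in the product, and the ester group and the trifluoromethyl group stay on its two carbons. N2 and N8 stay joined, with a double bond drawn between them at both ends of the reaction, and the product carries no formal charges.

In the product, C9 is a ring carbon that keeps its hydrogen and its trimethylsilyl group, with C4 and N2 as its ring neighbours. The ring runs C3, C4, C9, N2, N8 and back to C3. At the saddle point, the reacting atoms form a ring of five atoms.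

How far a bond has come means the share that it has made of its change in Wiberg bond order between the path's two ends; energies are electronic, at B3LYP-D3(BJ)/def2-SVP, in the gas phase, counted from the complex of the two partners. The barrier comes to 10.6 kcal/mol, the reaction energy to -54.0 kcal/mol. The saddle point in numbers: C9-C4 2.15 Å (bond order 0.36) and N8-C3 2.47 Å (bond order 0.19). 23%: so far, on the mean, the two forming bonds have come at the saddle point; over 233 steps of the class, computed alike, the median is 27%, and the middle eight tenths run from 23% to 30%: this step lies at the lower edge of that span, within a point of its end. Of these steps the half with a reaction energy of -44.0 kcal/mol or under has its saddle points at a median of 25%, the other half at 28%: in this class the bonds have come less far at the saddle points of the more downhill steps; this step is of the more downhill half. Beside two other classes computed alike, from the most downhill on, each with its median reaction energy and the median of how far the bonds have come at its saddle points: this step's own class, 233 steps: -44.0 kcal/mol, 27%; 2,117 steps of the kind a Claisen-type [3,3]-sigmatropic rearrangement of an allyl vinyl or allyl aryl ether, sulfide or amine: -16.3 kcal/mol, 44%; 143 steps of the kind a [2+2] cycloreversion of a beta-lactone to a ketene and a carbonyl compound: +25.4 kcal/mol, 62%. A next step of this step's class has 4 points to allow for around the class's median: eight of ten or more of its steps keep within that; less far the more downhill that next step is.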